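Take a look at the step we have on the board today: `C[C:4](C)([C:5](N)=[N+:7]=[CH-:1])[CH3:3]>>C[C:4](C)=[C:5](N)/[N:7]=[CH:1]\[CH3:3]`.

The forecaster thought of a methyl group migrating within a single molecule. Before we follow that thought, read the drawing with me. C3 is one of the three methyl groups on C4, and C4 is bonded to C5. C5 carries an amino group and a double bond to N7. N7 bears a formal positive charge, and the terminal carbon C1 bears a formal negative one. Now look across the arrow. C3 sits on C1, C4 and C5 share a double bond, and N7 is doubly bonded to C1. Which bonds have to change, then? C3-C4 breaks and C3-C1 forms, while C5-C4 rises to a double bond and C5-N7 drops to a single bond.

What would you say this costs, with nothing in front of you but those drawings? The forecaster reasoned that C1 would behave as a carbon with a lone pair. It reasoned that C3 should leave C4 with its bonding pair and attach to C1 across the chain. The forecaster argued that the amino group on C5 should help that bond to loosen by donation. On the other side of the ledger, the forecaster thought the methyl group would have to travel farther than in a shift between neighbouring atoms. It judged a methyl group to be a poor migrating group, too. The forecaster reasoned that the high energy of the dipolar reactant should bring the cost down from that of a bare alkane rearrangement. From these opposing arguments, the forecaster concluded with a figure for the barrier.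

And the transition state? The forecaster expected the methyl group to sit roughly midway and slightly closer to C4 than to C1. It reasoned that a strongly downhill reaction should pull the saddle point toward the reactant side. The forecaster concluded that two partial bonds of similar length and partly formed double bonds should make the transition state central.

Now you can open the calculation. What follows is electronic energy at M06-2X/def2-TZVP on geometries from B3LYP-D3(BJ)/def2-SVP in the gas phase wherever nothing else is named, with each barrier counted from the minimum at the reactant end of the path.

How high is the climb? The barrier in electronic energy above the minimum at the reactant end of the path in the gas phase, always with the saddle point and the minima on both sides as optimised at B3LYP-D3(BJ)/def2-SVP, comes to 56.3 kcal/mol at B3LYP-D3(BJ)/def2-SVP, 59.3 kcal/mol at ωB97M-V/def2-TZVP and 60.3 kcal/mol at M06-2X/def2-TZVP. The blind forecast of 28.0 kcal/mol for the barrier in electronic energy above the minimum at the reactant end of the path at M06-2X/def2-TZVP//B3LYP-D3(BJ)/def2-SVP in the gas phase lies 32.3 kcal/mol under the calculated value.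

Where does the step end up? The calculation has a -31.8 kcal/mol reaction energy in electronic energy between the minima at the two ends of the path at M06-2X/def2-TZVP//B3LYP-D3(BJ)/def2-SVP in the gas phase.

Let us follow the methyl group itself, starting with the bond it leaves. The reactant has a C3-C4 distance of 1.54 Å at the reactant end of the path, and the optimised saddle point has a C3-C4 distance of 2.14 Å at the transition state. The forecast of 2.10 Å for C3-C4 is 0.04 Å shorter than the calculated value and counts as a hit.

Now take the bond it is heading for, working back from the far end of the path. There you find a C3-C1 distance of 1.50 Å at the product end of the path, and the computed saddle point has a C3-C1 distance of 2.28 Å at the transition state. The forecast of 2.20 Å for C3-C1 is 0.08 Å shorter than the calculated value and counts as a hit. Set the two side by side: C3-C1 at the transition state, 2.28 Å, is longer than C3-C4, 2.14 Å.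

Distances tell you where the atoms are, so what about the bonding? Here by bond order is meant the Wiberg bond order in the IAO basis, by charge the IAO charge, at B3LYP-D3(BJ)/def2-SVP. For the migrating group you read C3-C1 with a bond order of 0.42 at the transition state and C3-C4 with a bond order of 0.49. Along the chain you read C5-C4 with a bond order of 1.26 and C5-N7 with a bond order of 1.29.

Charges are worth reading in pairs, one atom at a time. For the methyl carbon, compare C3 with a charge of -0.38 e at the reactant end of the path and C3 with a charge of -0.43 e at the transition state. For the carbon it arrives at, compare C1 with a charge of -0.26 e at the reactant end of the path and C1 with a charge of -0.13 e at the transition state. For the carbon it leaves, compare C4 with a charge of 0.05 e at the reactant end of the path and C4 with a charge of 0.02 e at the transition state.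

What about the course of the path? Along the path the bonds change in one stage. How far has each bond come? C3-C1 has made 40% of its change in bond order at the transition state, and C3-C4 has made 51% of its change in bond order. The two forming and breaking bonds have made 45% of their change in bond order on average, and the calculation reports a synchronicity of 0.88 at the transition state.

That leaves the look of the transition state: the blind forecast that the transition state would be central holds: the transition state is central.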